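Take nothing on trust and start at the reactant end of the path, where every bond still stands as drawn in `CC(C)C[N+:6]([B-:4](F)(F)[CH2:2][CH:1]=[CH2:8])=[CH2:7]>>CC(C)C[N:6]([B:4](F)F)[CH2:7][CH2:8][CH:1]=[CH2:2]`. Read the left side atom by atom. B4 carries two fluorines and a formal minus charge. N6 carries a formal plus charge, the isobutyl group and a double bond to the methylene carbon C7. B4 is also bonded to N6 and to C2, the carbon through which the allyl group hangs on boron. C2 is joined to C1, and C1 is joined by a double bond to the terminal carbon C8. Trace the chain and six atoms stand in a row: C7, N6, B4, C2, C1, C8. Its two ends, C7 and C8, share no bond on this side.

Now the right side, where the formal charges are gone. B4 still holds its two fluorines and N6, and N6 still holds the isobutyl group. C7 is bonded to N6 and to C8, C8 to C1, and C1 to C2 by a double bond. C2, once tied to boron, is now a methylene end. The drawing therefore demands this: C8-C7 forms and C2-B4 breaks. C1-C2 rises to a double bond, while C8-C1 and N6-C7 each drop to a single bond.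

The step drawn here, read from left to right, is a transfer of the allyl group from boron to the imine carbon within the adduct of an allylborane with an imine, over a ring of six, giving an aminoborane.

A drawing is only a claim, so the calculation has to be heard. For all that comes, the level is B3LYP-D3(BJ)/def2-SVP in the gas phase, the energies are given in electronic energy and a barrier is counted from the minimum at the reactant end of the path, unless something else is named. Likewise, bond orders are Wiberg bond orders in the IAO basis and charges are IAO charges.

How far apart are C8 and C7 near the start of the stretch, and what does C2-B4 measure there? 3% of the way along the stretch of the path in which the bonds change, the electronic energy at B3LYP-D3(BJ)/def2-SVP in the gas phase lies 2.9 kcal/mol above the minimum at the reactant end of the path; C8-C7 measures 2.79 Å (bond order 0.06), C2-B4 measures 1.68 Å (0.80).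

Where on that stretch does the transition state lie? The transition state is reached at 46% of the stretch of the path in which the bonds change. What do C8-C7 and C2-B4 measure at that saddle point? 46% of the way along the stretch of the path in which the bonds change, the electronic energy at B3LYP-D3(BJ)/def2-SVP in the gas phase lies 10.2 kcal/mol above the minimum at the reactant end of the path; C8-C7 measures 2.15 Å (bond order 0.42), C2-B4 measures 1.92 Å (0.51). Is it early or late, judged by the bonds themselves? Early or late is judged here by the bond orders: on average the two forming and breaking bonds have come 41% of their way at the transition state (early under 40%, late over 60%), which makes it central; the place on the way, in per cent of the stretch, is a second measure.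

How high does the saddle point stand? The calculation gives a barrier that comes to 10.2 kcal/mol in electronic energy above the minimum at the reactant end of the path at B3LYP-D3(BJ)/def2-SVP in the gas phase. Beside it stands a barrier that comes to 14.4 kcal/mol in electronic energy above the minimum at the reactant end of the path at ωB97M-V/def2-TZVP//B3LYP-D3(BJ)/def2-SVP in the gas phase.

At the transition state, C8, C7, N6, B4, C2 and C1 form the ring of six reacting atoms, and its shape is a boat. Along the path the bonds change in one stage.

Past the saddle point, what do C8-C7 and C2-B4 measure, and where does the energy stand? 76% of the way along the stretch of the path in which the bonds change, the electronic energy at B3LYP-D3(BJ)/def2-SVP in the gas phase lies 4.7 kcal/mol below the minimum at the reactant end of the path; C8-C7 measures 1.76 Å (bond order 0.85), C2-B4 measures 2.27 Å (0.16). At 76% of that stretch the path is not yet at its end: the energy there lies 21.0 kcal/mol above the minimum at the product end of the path. The step as drawn carries a reaction energy of -25.7 kcal/mol in electronic energy between the minima at the two ends of the path at B3LYP-D3(BJ)/def2-SVP in the gas phase.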